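A: What does the five-membered ring lose in this step, and what stands on each side of the arrow?

B: Start with the groups on the reacting atoms in the drawing, `CC(=O)N(C)[C:3]1=[C:8](C)[N:9](C)[C:7](=[O:10])[C:1]1=[O:5]>>CC(=O)N(C)[C:3](/[C:8](C)=[N:9]/C)=[C:1]=[O:5].[C-:7]#[O+:10]`.

As drawn, from left to right, this step is a loss of carbon monoxide from a pyrrole-2,3-dione to an imidoylketene.

The reactant has a five-membered ring of C1, C3, C8, N9 and C7. C7 and C1 are neighbouring ring carbons, and each is a carbonyl carbon, C7 with O10 and C1 with O5. C7 is also bonded to N9, which carries a methyl group. C8 carries a methyl group as well and is joined by a double bond to C3. C3 carries a nitrogen substituent, and that nitrogen bears a methyl and an acetyl group. Two bonds break, N9-C7 and C7-C1, and no new pair of atoms is joined. C7 departs with O10 as carbon monoxide, the second product, drawn with a triple bond, a negative charge on C7 and a positive charge on O10. The other product is an open chain. In it, N9-C8 rises to a double bond, which makes N9 an imine nitrogen, and C3-C8 drops to a single bond. C1-C3 rises to a double bond, and with O5 on C1 the atoms C3, C1 and O5 form the ketene unit.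

The energies are electronic, in the gas phase; reaction energies are differences between the separate, relaxed molecules of the two sides; both levels are run on one set of geometries, from B3LYP-D3(BJ)/def2-SVP. For this step the calculation gives a reaction energy of 45.4 kcal/mol at B3LYP-D3(BJ)/def2-SVP and of 36.6 kcal/mol at B3LYP-D3(BJ)/def2-TZVP; that is a shift of -8.8 kcal/mol. Over 226 counted steps of this class, the median shift is -9.1 kcal/mol and eight of ten fall between -9.6 kcal/mol and -8.5 kcal/mol; this step, one of those counted, lies inside that span. For a further step in this class, the class's rule gives that step's reaction energy at B3LYP-D3(BJ)/def2-TZVP as the one at B3LYP-D3(BJ)/def2-SVP less 9.1 kcal/mol; 0.6 kcal/mol is the margin, that span's farthest reach from its median; what the margin covers is the shift's spread among the counted steps, not the error of either level. For this step the rule yields 45.4 kcal/mol less 9.1 kcal/mol, that is 36.3 kcal/mol; the value computed at B3LYP-D3(BJ)/def2-TZVP is 36.6 kcal/mol, a gap of 0.3 kcal/mol, inside the margin.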